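`COc1ccc(-c2ccc(-[c:7]3[n:1][s:8][c:3](=O)[o:6]3)o2)cc1`

C7-O6 and S8-C3 are the two bonds to break on the way across this step: `COc1ccc(-c2ccc(-[c:7]3[n:1][s:8][c:3](=O)[o:6]3)o2)cc1>>COc1ccc(-c2ccc([C:7]#[N+:1][S-:8])o2)cc1.O=[C:3]=[O:6]`.

The step drawn here, read from left to right, is a loss of carbon dioxide from a 1,3,4-oxathiazol-2-one to a nitrile sulfide.

What stands on the left? One molecule, `COc1ccc(-c2ccc(-[c:7]3[n:1][s:8][c:3](=O)[o:6]3)o2)cc1`. Its five-membered ring runs C7, N1, S8, C3, O6 and back to C7. C3 carries a carbonyl oxygen outside the ring. C7 carries a furan ring, attached through one of the two carbons flanking the furan oxygen. The other flanking carbon bears a phenyl ring, and that ring has a methoxy group para to the furan. The molecule as drawn has no formal charges.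

What stands on the right? Two molecules, `COc1ccc(-c2ccc([C:7]#[N+:1][S-:8])o2)cc1` and `O=[C:3]=[O:6]`. The first ends in the open chain C7, N1, S8, with a formal plus charge on N1 and a formal minus charge on S8. The second is carbon dioxide, built from C3, O6 and the carbonyl oxygen of the ring.

What do the two broken bonds do to the ring? Losing C7-O6 and S8-C3 cuts it in two places, and the pieces are C3 with O6 on one side and C7, N1, S8 on the other. No bond forms between atoms that were apart on the left.

Which of the surviving bonds are drawn differently? C3-O6 rises to a double bond. C7-N1, a ring bond on the left, is drawn as a triple bond on the right.

The level is B3LYP-D3(BJ)/def2-SVP in the gas phase, for geometries and harmonic frequencies too; in this class one molecule becomes two; both reaction energies are differences between the separate, relaxed molecules of the two sides, product side less reactant side; each species counts as an ideal gas at 1 atm, 298.15 K. This step has an electronic reaction energy of 13.2 kcal/mol; in free energy it stands at -0.8 kcal/mol: a correction of -14.0 kcal/mol. -12.7 kcal/mol is the entropy term by itself: splitting one molecule into two trades vibration for translation and rotation; the rest of the correction, -1.3 kcal/mol, is zero-point energy and thermal enthalpy. Over 8,144 computed steps of every class in which one molecule becomes two (up to 24 non-hydrogen atoms), the corrections centre on a median of -15.1 kcal/mol, with four in five between -17.1 kcal/mol and -13.3 kcal/mol; without a class to go by, the estimate is the electronic reaction energy less 15.1 kcal/mol, give or take 2.0 kcal/mol. That margin comes from the steps counted, most of which lose a small molecule, and does not hold for every class: many steps that split a molecule take off about 18 kcal/mol. Narrowed to this class (261 counted steps) the median correction is -14.0 kcal/mol and four in five fall between -14.4 kcal/mol and -13.8 kcal/mol; this step lies inside that range. Knowing the class sharpens the estimate: take 14.0 kcal/mol off the electronic reaction energy of a further step to reach the one in free energy, margin 0.4 kcal/mol, that range's farthest reach from its median; what the margin covers is the correction's spread, not the error of a reaction energy. Worked on this step, the rule by the count of molecules gives -1.9 kcal/mol; computed: -0.8 kcal/mol; 1.1 kcal/mol apart, inside the count's margin of 2.0 kcal/mol. The class's rule on this step: 13.2 kcal/mol less 14.0 kcal/mol gives -0.8 kcal/mol, which is the computed value to the tenth; the nearer estimate is the class's. On the same geometries ωB97M-V/def2-TZVP gives this step an electronic reaction energy of +21.7 kcal/mol. In free energy that makes +7.7 kcal/mol, so the sign there depends on the level.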